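`C[C@H]1CC[C@H]2C(=CC(=O)CC[C:4]2=[O:6])C1.[IrH+:5]<-1<-2<-3<-45(<-[c]6([c]1(C)[c]2(C)[c]4(C)[c-]63C)C)<-[NH2:3]CC[N:7]5S(=O)(C)=O`

The organic partner is a fused bicyclic diketone in which a six-membered ring bearing a methyl group shares a bond with a seven-membered ring. The seven-membered ring carries both carbonyl groups. One belongs to an enone, and the other, C4-O6, is a saturated ketone whose carbon C4 is bonded to the ring-fusion methine, with methylene groups separating it from the enone carbonyl. This saturated ketone is the site of the step: `C[C@H]1CC[C@H]2C(=CC(=O)CC[C:4]2=[O:6])C1.[IrH+:5]<-1<-2<-3<-45(<-[c]6([c]1(C)[c]2(C)[c]4(C)[c-]63C)C)<-[NH2:3]CC[N:7]5S(=O)(C)=O>>C[C@H]1CC[C@H]2C(=CC(=O)CC[C@@H:4]2[OH:6])C1.[Ir+:5]<-1<-2<-3<-45(<-[c]6([c]1(C)[c-]2([c]3([c]46C)C)C)C)[NH:3]CC[N:7]5S(=O)(=O)C`. As drawn, the step is a transfer of two hydrogens, one from iridium and one from nitrogen, to a carbonyl group. As the drawing has it, C4-H5 and O6-H3 form, and Ir5-H5 and N3-H3 break. Both energies and geometries are those of a neural network potential, OrbMol v2. At the start Ir5 carries pentamethylcyclopentadienyl and a mesylated ethylenediamine. The charges drawn on the metal and on its ring cancel, and the complex is neutral. The two molecules lie together as a single complex at the start and at the end.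

The forecaster saw the drawing, the kind of step, the method and a note on the starting form, and no number. The forecaster reasoned that the electron-rich metal, pushed by its five-methylated ring, made H5 strongly hydridic, while N3 carried a fairly acidic H3, its acidity strengthened by the neighbouring sulfonylated N7. It took the step to be a concerted outer-sphere transfer with the ketone staying off iridium, and it supposed that the start already held O6 by a hydrogen bond to H3, which folded some pre-association stabilisation into the barrier. It expected hydride to move first toward C4, with H3 lagging and crossing late, helped by negative charge growing on O6. C4 struck the forecaster as the carbon of an unactivated saturated ketone in a seven-membered ring, only moderately hindered, less electrophilic than an aryl ketone (a mistaken premise, as conjugation generally makes aryl ketones less electrophilic than saturated ones) and carrying some steric cost against the methylated ring, and to the forecaster all of this pointed to a modest barrier. On the energy change it judged that the bonds gained to carbon and oxygen nearly repaid those lost at metal and nitrogen, and that the sulfonamide-stabilised amido product could keep a strong hydrogen bond from the new alcohol to N3, leaving the step slightly downhill. At the saddle it pictured the metal-hydride bond stretched only modestly and the distance from C4 to H5 still long, as befits an early hydride transfer.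

OrbMol v2 imitates ωB97M-V/def2-TZVPD; a small network trained at that level on similar steps corrected its electronic energies. Electronic energies include no zero-point energy, and a hydrogen moves in this step. Counting starts at the starting form, in gas-phase electronic energy. The path crosses a saddle point 20.9 kcal/mol above the start. A single conformer and arrangement of the partners was followed, and a lower one is not ruled out. The guess for the barrier, 9.0 kcal/mol, lay 11.9 kcal/mol too low. The second minimum sits 4.8 kcal/mol above the first, which leaves an activation barrier of 16.1 kcal/mol for the way back. On the end minus the start the forecaster offered -2.0 kcal/mol, which is 6.8 kcal/mol too low.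

The hydride still bridges metal and carbon at the transition state, nearer to carbon, while the proton is on the move. Ir5-H5 is 1.59 Å in the first minimum and 1.94 Å at the transition state, and the forecast of 1.72 Å for Ir5-H5 at the saddle was 0.22 Å too short. In the first minimum N3-H3 is 1.02 Å, at the saddle point 1.14 Å. In the second minimum O6-H3 measures 0.98 Å. The saddle-point length of O6-H3 is left out, as the method fixes it less well. The angle N3-H3-O6 measures 164° in the transition state. O6-C4 stands at 1.32 Å at the transition state, against 1.21 Å in the first minimum and 1.41 Å in the second minimum. Ir5-N3 stands at 2.10 Å at the saddle point, against 2.15 Å in the first minimum and 1.99 Å in the second minimum. Ir5-N7 comes to 2.10 Å at the saddle point, against 2.15 Å in the first minimum and 2.01 Å in the second minimum. C4-H5 is 1.24 Å in the transition structure and 1.10 Å in the second minimum, and the guess for C4-H5 at the saddle, 1.60 Å, turned out 0.36 Å too long.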